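`C[c:7]1[n:9][n:3][cH:1][n:8][n:5]1.O=[N+]([O-])[CH:11]=[CH2:6]>>C[C@:7]12[N:9]=[N:3][C@H:1]([N:8]=[N:5]1)[CH2:6][C@@H:11]2[N+](=O)[O-]`

`C[c:7]1[n:9][n:3][cH:1][n:8][n:5]1.C1CC1[CH:11]=[CH2:6]>>C[C@@:7]12[N:9]=[N:3][C@@H:1]([N:8]=[N:5]1)[CH2:6][C@H:11]2C1CC1`

The two reactions shown share their class: either one, taken from left to right as drawn, is a Diels-Alder reaction of an azine with an alkene or allene.

The one change between the two structures is the group on C11: the nitro member carries a nitro group there, the cyclopropyl member a cyclopropyl ring. On the left-hand side of each reaction stand two molecules. One is common to both members, a tetrazine: a six-membered ring of four nitrogens and two carbons, with a methyl group on C7 and a hydrogen on C1. The other is an alkene whose terminal methylene, C6, is double-bonded to C11. On the right-hand side stands one molecule, a bicycle in which C7 and C1 are linked by three bridges of two atoms each: N9-N3, N5-N8 and C11-C6. Two bonds are new there, C7-C11 and C1-C6. No pair of atoms bonded on the left-hand side comes apart. C11-C6 drops to a single bond. N5-N8 and N9-N3 each rise to a double bond. C7-N5, N8-C1, C7-N9 and N3-C1 each drop to a single bond. The changed group sits directly on an atom whose bonds change. On the left-hand side that atom, C11, is the substituted alkene carbon; on the right-hand side C11 is a ring carbon bonded to C6 and to the methyl-bearing C7.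

Lower means more negative or less positive, and a lower member is named only where the two differ by more than 1.0 kcal/mol; the four numbers rest on the structures optimised in the gas phase; what is compared throughout is the electronic reaction energy at B3LYP-D3(BJ)/def2-SVP; either member's reaction energy is a difference between the separate, relaxed molecules of the two sides: right-hand side less left-hand side.

In the gas phase, -21.1 kcal/mol is computed as the reaction energy of the nitro member, -22.2 kcal/mol as that of the cyclopropyl member; the two differ by 1.1 kcal/mol, with the cyclopropyl member the lower.

The nitro member's reaction energy in a conductor-like polarizable continuum model of acetonitrile amounts to -19.3 kcal/mol, the cyclopropyl member's to -21.5 kcal/mol: the cyclopropyl member is lower in reaction energy by 2.2 kcal/mol.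

On paper, the cyclopropyl member's reaction forwards and the nitro member's backwards add up to an exchange, whose energy is the cyclopropyl member's reaction energy less the nitro member's.

As the medium changes, the nitro member's reaction energy shifts by +1.8 kcal/mol, the cyclopropyl member's by +0.7 kcal/mol; the difference was -1.1 kcal/mol and becomes -2.2 kcal/mol: a change of 1.1 kcal/mol.

The count for this class covers 319 pairs built from 277 reactions: 0.7 kcal/mol is the median size of a difference's change, 1.5 kcal/mol that of a reaction energy's shift; in eight pairs out of ten the change is 1.3 kcal/mol or less; 233 pairs can be ranked in the gas phase, and in the conductor-like model of acetonitrile the ranking is unchanged in 207, reversed in none and lost, as too close, in 26; this pair was itself counted for the class.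

For a pair of the class that was not counted, carry the difference in the gas phase over unchanged; eight times out of ten the difference in the conductor-like model of acetonitrile lies within 1.3 kcal/mol of that; the ranking is kept in 207 of 233 ranked pairs; one reaction energy alone shifts by 1.5 kcal/mol in the median, at least double the 0.7 kcal/mol of a difference; the counts compare one setting with the other and give no verdict on the continuum model.

The rule, applied to this pair, misses by 1.1 kcal/mol, within the 1.3 kcal/mol allowed; in the gas phase as in the conductor-like model of acetonitrile, the lower reaction energy belongs to the cyclopropyl member.

How often such an estimate holds was counted on some computed cases of the class; for further cases it may hold less often.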